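`CS[C:3](=[S:6])[O:8][C@H:5](C)[CH2:4]C(C)C>>CS[C:3]([SH:6])=[O:8].CC(C)/[CH:4]=[CH:5]\C`

`CO[CH2:4][C@H:5](C)[O:8][C:3](SC)=[S:6]>>CO/[CH:4]=[CH:5]\C.CS[C:3](=[O:8])[SH:6]`

Taken from left to right as drawn, the one reaction is a Chugaev elimination and so is the other.

On the left-hand side of both members stands one molecule with the same dithiocarbonate end: a methylthio group on C3, a double bond from C3 to S6, and a single bond from C3 to O8. O8 is joined to C5, which carries a methyl group and a hydrogen. On the right-hand side of both members stand two molecules: an alkene built on C4 and C5, and a small sulfur compound that holds C3, O8, S6, H4 and the methylthio group. In both members, S6-H4 forms, C4-C5 rises to a double bond and O8-C3 rises to a double bond. C4-H4 breaks, C5-O8 breaks, and C3-S6 drops to a single bond.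

The one group that changes is the group on C5: isobutyl in the isobutyl member, methoxymethyl in the methoxymethyl member. Each is attached through C4, so the group sits on an atom whose bonds change and itself contains such an atom. The part that differs, isopropyl in the isobutyl member and methoxy in the methoxymethyl member, sits on C4 on the left-hand side. On the right-hand side it stays on C4, now an alkene carbon, and the sulfur compound carries none of it.

For both members the reaction energy is taken between the separate, relaxed molecules of the two sides, right-hand side less left-hand side; the level B3LYP-D3(BJ)/def2-SVP and the gas phase are common to the four reaction energies; two reaction energies within 1.0 kcal/mol of each other are too close to call; otherwise the more negative one is named as the lower; structures are not part of the comparison: reactants and products are those of B3LYP-D3(BJ)/def2-SVP, and so are the harmonic frequencies; in the free energies the temperature is 298.15 K and each molecule is an ideal gas at 1 atm; one molecule ends as two in both reactions: translation and rotation are gained at the cost of vibration, a gain of entropy that the free energy counts and the electronic energy does not.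

In electronic energy, 17.4 kcal/mol is computed as the reaction energy of the isobutyl member, 12.4 kcal/mol as that of the methoxymethyl member: the methoxymethyl member is lower in reaction energy by 5.0 kcal/mol.

In free energy the reaction energy of the isobutyl member is -1.1 kcal/mol and that of the methoxymethyl member -6.3 kcal/mol: a difference of 5.2 kcal/mol, and the methoxymethyl member lies lower.

Run the methoxymethyl member's reaction forwards and the isobutyl member's backwards, on paper: the energy of that exchange is the methoxymethyl member's reaction energy less the isobutyl member's.

From electronic energy to free energy, -18.5 kcal/mol is the shift of the isobutyl member's reaction energy and -18.7 kcal/mol that of the methoxymethyl member's; with its sign, the difference is -5.0 kcal/mol before and -5.2 kcal/mol after the change, 0.2 kcal/mol apart.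

From 92 reactions of this class 75 pairs were formed and counted: this change of the kind of energy shifts a reaction energy by 18.4 kcal/mol and the difference within a pair by 0.6 kcal/mol, median sizes; in eight pairs out of ten the difference changes by at most 0.9 kcal/mol; a lower member can be named in electronic energy in 61 pairs: in free energy the same member is lower in 57, the other in none, and the call is too close in 4; that count includes this pair.

On a further pair from this class, take the difference in free energy to be its value in electronic energy: within 0.9 kcal/mol of that value eight times out of ten; the lower member stays the lower in 57 of 61 pairs that can be ranked; single reaction energies are shifted at least twice as much, 18.4 kcal/mol against 0.6 kcal/mol in the median; the counts compare one setting with the other and give no verdict on the harmonic treatment.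

Carried over unchanged, this pair's difference would be off by 0.2 kcal/mol, within the 0.9 kcal/mol allowed; the ranking is the same both times: the methoxymethyl member lies lower in electronic energy and in free energy.

How often such an estimate holds was counted on some computed cases of the class; for further cases it may hold less often.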